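At the reactant end of the path stands `C[C:3](C)=[CH:1][C@H:9](O)[CH:6]=O`, with every bond still as drawn. C9 carries the hydroxyl group and the formyl carbon C6, and it is joined to the alkene carbon C1. C1 in turn holds a double bond to C3, which bears the two methyl groups. The product is `C[C:3](C)([CH:6]=O)/[CH:1]=[CH:9]\O`. Here the formyl group stands on C3, and C9 has become the oxygen-bearing end of an alkene. Reading one structure against the other gives the list of changes. C3-C6 forms. C9-C6 breaks. C9-C1 rises to a double bond, and C3-C1 drops to a single bond. The formyl group thus moves across the three-carbon unit C9, C1, C3, and with C6 the reacting atoms form a ring of four atoms at the transition state.

The drawn structures leave several matters open. Where along the path does the transition state lie? How long are C3-C6 and C9-C6 there, and what bond orders do they have? Does the migration pass through one stage or through several? How high is the barrier?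

Two conventions are needed for what comes next. On the bonding, bond orders are Wiberg bond orders in the IAO basis. On the energies, the level is B3LYP-D3(BJ)/def2-SVP in the gas phase and the energies are given in electronic energy, unless something else is named; a barrier is counted from the minimum at the reactant end of the path.

As to the course of the path, the path has a single stage. The place to examine is therefore the top of the profile, where C6 is held between the carbon it leaves and the carbon it joins. On its location, the transition state lies at 51% of the stretch of the path in which the bonds change, and judged by how far the bond changes have come, the transition state is central. The two distances from C6 are what to look at in the molecule there: 51% into the stretch of the path in which the bonds change, the electronic energy at B3LYP-D3(BJ)/def2-SVP in the gas phase stands at 53.1 kcal/mol above the minimum at the reactant end of the path; C3-C6 is 2.07 Å long (bond order 0.41), C9-C6 is 2.01 Å long (0.42).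

How each of the two bonds to C6 progresses is given separately by the calculation. For the new bond, C3-C6 reaches half of its change at 57% of the stretch of the path in which the bonds change. For the bond that is given up, C9-C6 reaches half of its change at 46% of that stretch.

The height of the profile can now be stated. For the migration the path's own level yields a barrier in electronic energy above the minimum at the reactant end of the path at B3LYP-D3(BJ)/def2-SVP in the gas phase that comes to 53.1 kcal/mol. A single-point energy on the same geometries returns a barrier in electronic energy above the minimum at the reactant end of the path at ωB97M-V/def2-TZVP//B3LYP-D3(BJ)/def2-SVP in the gas phase that comes to 56.5 kcal/mol.

What remains is the product end of the stretch. The thing to inspect there is the position of the formyl carbon relative to C3 and to C9, along with the energy that the molecule still holds. In the computed path, 99% into the stretch of the path in which the bonds change, the electronic energy at B3LYP-D3(BJ)/def2-SVP in the gas phase stands at 14.7 kcal/mol above the minimum at the reactant end of the path; C3-C6 is 1.56 Å long (bond order 0.92), C9-C6 is 2.44 Å long (0.09).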